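`C/[C:3](C1CC1)=[S+:1]\[O-:9].c1coc([C:6]#[CH:4])n1>>C[C@:3]1(C2CC2)[S:1][O:9][C:6](c2ncco2)=[CH:4]1`

`C/[C:3](C1CC1)=[S+:1]\[O-:9].FC(F)(F)[C:6]#[CH:4]>>C[C@:3]1(C2CC2)[S:1][O:9][C:6](C(F)(F)F)=[CH:4]1`

Taken from left to right as drawn, the one reaction is a 1,3-dipolar cycloaddition of a sulfine (a thiocarbonyl oxide) to an alkyne and so is the other.

One group is changed between the two reactions: the oxazol-2-yl member has an oxazol-2-yl ring on C6 where the trifluoromethyl member has a trifluoromethyl group. The left-hand side of each member holds two molecules. One is the same sulfine in both, with C3 carrying a methyl and a cyclopropyl group and double-bonded to S1, and S1, formally positive, bonded to O9, formally negative. The other is a terminal alkyne, with a triple bond C4-C6, hydrogen on C4 and the changed group on C6. The right-hand side of each member is one neutral molecule built on a five-membered ring of S1, O9, C6, C4 and C3. Two bonds are new there: C3-C4 forms and O9-C6 forms. C3-S1 drops to a single bond, and C4-C6 is drawn as a double bond. No pair of atoms bonded on the left-hand side is parted on the right-hand side. The changed group sits directly on an atom whose bonds change, on both sides: on the alkyne carbon C6 at the left, and on the ring carbon C6, bonded to O9 and C4, at the right. The oxazol-2-yl ring is attached through its carbon between oxygen and nitrogen, the trifluoromethyl group through its carbon.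

Lower means more negative or less positive, and a lower member is named only where the two differ by more than 1.0 kcal/mol; only the level changes; the reaction energies stay electronic and in the gas phase; the structures of reactants and products were optimised once, at B3LYP-D3(BJ)/def2-SVP, and both levels use them; for both members the reaction energy is taken between the separate, relaxed molecules of the two sides, right-hand side less left-hand side.

The reaction energies at B3LYP/def2-SVP are -54.2 kcal/mol (the oxazol-2-yl member) and -57.0 kcal/mol (the trifluoromethyl member): a difference of 2.8 kcal/mol, and the trifluoromethyl member lies lower.

For the reaction energy at B3LYP-D3(BJ)/def2-SVP the calculation returns -61.7 kcal/mol for the oxazol-2-yl member and -64.3 kcal/mol for the trifluoromethyl member, so that the trifluoromethyl member lies 2.6 kcal/mol lower.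

On paper, the trifluoromethyl member's reaction forwards and the oxazol-2-yl member's backwards add up to an exchange, whose energy is the trifluoromethyl member's reaction energy less the oxazol-2-yl member's.

Putting B3LYP-D3(BJ)/def2-SVP in place of B3LYP/def2-SVP shifts the oxazol-2-yl member's reaction energy by -7.5 kcal/mol and the trifluoromethyl member's by -7.3 kcal/mol; the difference reads -2.8 kcal/mol at B3LYP/def2-SVP and -2.6 kcal/mol at B3LYP-D3(BJ)/def2-SVP and so changes by 0.2 kcal/mol.

For 566 pairs from 461 reactions of the class, signs aside, the median is 8.4 kcal/mol for a reaction energy's shift and 0.7 kcal/mol for a difference's change, and 1.3 kcal/mol bounds the change in eight pairs out of ten; a lower member is named at B3LYP/def2-SVP in 429 pairs; at B3LYP-D3(BJ)/def2-SVP that member stays lower in 390, gives way in 1, and the call is too close in 38; this pair was itself counted.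

Looking ahead to the next pair of this class, take the difference as it stands at B3LYP/def2-SVP and use that value at B3LYP-D3(BJ)/def2-SVP: eight pairs out of ten stay within 1.3 kcal/mol; the lower member stays the lower in 390 of 429 pairs that can be ranked; the 0.7 kcal/mol of a difference compares with 8.4 kcal/mol for a reaction energy on its own: at least double; the accuracy of either level is not what these counts test.

For this pair the rule is off by 0.2 kcal/mol, a miss within the 1.3 kcal/mol that covers eight pairs in ten; the ranking is the same both times: the trifluoromethyl member lies lower at B3LYP/def2-SVP and at B3LYP-D3(BJ)/def2-SVP.

How often such an estimate holds was counted on some computed cases of the class; for further cases it may hold less often.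

A basis as small as def2-SVP describes oxidised sulfur poorly. The reaction energies are better taken from ωB97M-V/def2-TZVP, which on the same geometries gives -51.5 kcal/mol for the oxazol-2-yl member and -53.6 kcal/mol for the trifluoromethyl member.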